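The bonds to be made and broken are the place to start, and the drawing names them: `Fc1ccccc1[CH2:6][OH:9].C1CC1[N:1]=[CH2:5]>>Fc1ccccc1[CH:6]=[O:9].C1CC1[NH:1][CH3:5]`. H6-C5 and H9-N1 form, H6-C6 and O9-H9 break. As drawn, from left to right, this step is an uncatalysed transfer of two hydrogens from an alcohol to an imine. Now check the atoms one by one.

In the alcohol `[OH:9][CH2:6]c1ccccc1F`, C6 carries two hydrogens and O9 carries one; H6 is one of the two on C6, and H9 is the one on O9. C6 stands on a benzene ring, the fluorine stands on the ring carbon next to the one bearing C6, and neither the ring nor the fluorine bears a label in the drawing. In the imine `[CH2:5]=[N:1]C1CC1`, N1 is double-bonded to C5, and C5 carries two hydrogens. That imine also carries a ring of three carbons. So H6 has to pass from C6 to C5, and H9 from O9 to N1. On the far side, `[O:9]=[CH:6]c1ccccc1F` has C6 double-bonded to O9 with one hydrogen left on C6, and `[CH3:5][NH:1]C1CC1` has the former H9 on N1 and the former H6 on C5. C6-O9 rises to a double bond, and C5-N1 drops to a single bond.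

Every number from here on needs its terms. For all that comes, the level is B3LYP-D3(BJ)/def2-SVP in the gas phase, the energies are given in electronic energy and a barrier is counted from the complex of the two partners, unless something else is named. For the bonds, by bond order is meant the Wiberg bond order in the IAO basis.

Where does the transition state lie? The transition state comes at 41% of the stretch of the path in which the bonds change. How far have the bond changes come at that place? Judged by how far the bond changes have come at the transition state, 48% on average (under 40% early, over 60% late), the transition state is central; the per cent of the stretch says where it lies on the way, which is another measure. Along the path the bonds change in one stage.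

The pairs to inspect are H6 between C6 and C5, and H9 between O9 and N1. How far does each hydrogen stand from its old and its new partner at the top of the climb? Once 41% of the stretch of the path in which the bonds change lies behind, the electronic energy at B3LYP-D3(BJ)/def2-SVP in the gas phase has come to 31.4 kcal/mol above the complex of the two partners; H6-C5 measures 1.49 Å (bond order 0.36), H9-N1 measures 1.17 Å (0.56), H6-C6 measures 1.29 Å (0.56), O9-H9 measures 1.32 Å (0.33).

How high is that top? The computed climb is a 31.4 kcal/mol barrier in electronic energy above the complex of the two partners at B3LYP-D3(BJ)/def2-SVP in the gas phase. Beside it stands a 37.4 kcal/mol barrier in electronic energy above the complex of the two partners at ωB97M-V/def2-TZVP//B3LYP-D3(BJ)/def2-SVP in the gas phase.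

A sceptic now asks about the bonds that must go. What remains of H6-C6 and of O9-H9 further on? Once 75% of the stretch of the path in which the bonds change lies behind, the electronic energy at B3LYP-D3(BJ)/def2-SVP in the gas phase has come to 11.8 kcal/mol above the complex of the two partners; H6-C5 measures 1.12 Å (bond order 0.85), H9-N1 measures 1.02 Å (0.82), H6-C6 measures 1.81 Å (0.08), O9-H9 measures 1.67 Å (0.08).

The path goes on beyond the point at 75% of that stretch: the energy there is still 15.5 kcal/mol above the minimum at the product end of the path. The calculation gives a reaction energy of -3.7 kcal/mol in electronic energy between the minima at the two ends of the path at B3LYP-D3(BJ)/def2-SVP in the gas phase.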